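What happens to the atoms in this step, and how high is its barrier? Start by reading off which groups sit at the reacting atoms in the drawing: `N#CC[C@@:9]1([Br:7])[N:1]=[N:6]1>>N#CC[C:9][Br:7].[N:1]#[N:6]`. The step drawn here, read from left to right, is a loss of dinitrogen from a diazirine to a carbene. The reactant, `N#CC[C:9]1([Br:7])[N:1]=[N:6]1`, is a three-membered ring of C9, N1 and N6, with a double bond between the two nitrogens. C9 is the only ring carbon, and it carries two substituents outside the ring: the bromine Br7 and a methylene group. That methylene carbon bears the cyano group, which places the cyano group one carbon away from C9. N1 and N6 carry no substituent. Two bonds break, C9-N1 and C9-N6, and each joins the ring carbon to a nitrogen. N1-N6 rises to a triple bond in the free dinitrogen, `N#N`. In the other product, `N#CC[C:9][Br:7]`, C9 has two neighbours and is the carbene centre. Barriers are told in electronic energy, at B3LYP-D3(BJ)/def2-SVP; every barrier is taken from the reactant at its lowest located minimum; a solvent model enters by single points alone, on the geometries optimised in the gas phase. The barrier of this step is 33.9 kcal/mol in a conductor-like polarizable continuum model of acetonitrile, 34.8 kcal/mol in the SMD (solvation model based on density) continuum model of acetonitrile, and the shift is +0.9 kcal/mol. Among the steps counted for the class, 105 in all, eight of ten shifts lie from +0.1 kcal/mol to +1.0 kcal/mol, around a median of +0.6 kcal/mol; this step, itself counted, lies within that span. Where a further step of this class comes in, add 0.6 kcal/mol to the value in the conductor-like model of acetonitrile, and the result estimates that step's barrier in the SMD model of acetonitrile; the margin that goes with the estimate is 0.5 kcal/mol, the span's greatest distance from the median; the margin takes up the spread of the shift: how near a continuum model comes to a real solvent is another matter; the margin of this class is larger than half of its median shift (0.5 kcal/mol against 0.6 kcal/mol): in eight of ten counted steps the barrier shifts the same way, by +0.1 kcal/mol at one end and +1.0 kcal/mol at the other. For the step at hand, 33.9 kcal/mol plus 0.6 kcal/mol gives 34.5 kcal/mol; computed in the SMD model of acetonitrile, the barrier is 34.8 kcal/mol; the two lie 0.3 kcal/mol apart, inside the margin; without the 0.6 kcal/mol of the rule the gap is 0.9 kcal/mol.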